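I start at the reactant end of the path, with the bicyclic molecule on the left of the arrow. The reaction as drawn is `CO[C@H]1C[C@@H:7]2[N:8]=[N:1][C@@:4]1(C)[N:5]=[N:3]2>>CO[C@H]1C[CH:7]=[N:8][N:1]=[C:4]1C.[N:3]#[N:5]`. The step drawn here, read from left to right, is a retro-Diels-Alder loss of dinitrogen from the bicyclic adduct of an azine and an alkene.

I read the left side atom by atom. Two bridgehead carbons hold the molecule together: C4 carries a methyl group, C7 carries a hydrogen. Three bridges of two atoms each join them. One bridge is N5 and N3, linked by a double bond. A second bridge is N1 and N8, also linked by a double bond. The third bridge is all carbon: a methylene group stands on C7, and a ring carbon with a methoxy group stands on C4. Any two of these bridges close a ring of six atoms.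

Which bonds must change? I turn to the right side. The ring there has six atoms, and a separate molecule of dinitrogen stands beside it. The bridge of N5 and N3 has gone from the ring. Two bonds break: C4-N5 and N3-C7. N5-N3 is a double bond on the left and a triple bond on the right. C4-N1 rises to a double bond. C7-N8 rises to a double bond. N8-N1 drops to a single bond. I walk from C4 through N5, N3, C7, N8 and N1 and back to C4. Every link of that walk is on my list. The carbon bridge, the methyl group and the methoxy group stay as drawn.

Three things are open. Where on the path does the transition state lie? How high is it? And do C4-N5 and N3-C7 change together, or one after the other?

I fix my terms now. Energies are given in electronic energy at B3LYP-D3(BJ)/def2-SVP in the gas phase, unless something else is named, and a barrier is counted from the minimum at the reactant end of the path. Also, by bond order is meant the Wiberg bond order in the IAO basis.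

The two breaking bonds are what I watch on the climb. At 25% of the stretch of the path in which the bonds change the electronic energy at B3LYP-D3(BJ)/def2-SVP in the gas phase is 8.5 kcal/mol above the minimum at the reactant end of the path, with C4-N5 at 1.78 Å (bond order 0.61), N3-C7 at 1.75 Å (0.64).

Next I look for the top of the climb. The transition state lies at 30% of the stretch of the path in which the bonds change. Judged by how far the bond changes have come, the transition state is central.

Now its height. The climb comes out as a barrier of 8.8 kcal/mol in electronic energy above the minimum at the reactant end of the path at B3LYP-D3(BJ)/def2-SVP in the gas phase. Beside it I set a barrier of 11.8 kcal/mol in electronic energy above the minimum at the reactant end of the path at ωB97M-V/def2-TZVP//B3LYP-D3(BJ)/def2-SVP in the gas phase.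

That leaves the question of order. I hold the two breaking bonds side by side. Along the path C4-N5 and N3-C7 change together. At the top itself, at the transition state, C4-N5 and N3-C7 are about equally far along. I note the shape of the whole profile too: the path runs in one stage.

I go on past the top and keep my eyes on the same two distances. At 75% of the stretch of the path in which the bonds change the electronic energy at B3LYP-D3(BJ)/def2-SVP in the gas phase is 11.1 kcal/mol below the minimum at the reactant end of the path, with C4-N5 at 2.24 Å (bond order 0.11), N3-C7 at 2.26 Å (0.11). At 75% of that stretch the path is not yet at its end: the energy there lies 24.3 kcal/mol above the minimum at the product end of the path. The step has a -35.4 kcal/mol reaction energy in electronic energy between the minima at the two ends of the path at B3LYP-D3(BJ)/def2-SVP in the gas phase.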